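`C[C:10]([CH3:4])=[C:5](C)[CH-:8][N+:6]#[C:7]CC#N`

Two bonds are on the board: H4-C4 has to break and H4-C7 has to form, in `C[C:10]([CH3:4])=[C:5](C)[CH-:8][N+:6]#[C:7]CC#N>>C[C:10](=[CH2:4])/[C:5](C)=[CH:8]\[N:6]=[CH:7]\CC#N`. As drawn, from left to right, this step is a [1,6] shift of hydrogen from a methyl group, cis to the dipole on the far carbon of the vinyl group, to the nitrile carbon of a C-vinyl nitrile ylide, giving a 2-azatriene.

Let us read the chain off the drawing. C4 is a methyl carbon on C10, and C10 is double-bonded to C5, which carries a methyl group of its own and also C8. C8 bears the formal negative charge, N6 bears the formal positive charge, and C7, triply bonded to N6, carries a methylene group with a cyano group on it. In the drawn product, C4-C10 rises to a double bond, C5-C8 rises to a double bond, C10-C5 drops to a single bond, and N6-C7 drops to a double bond. H4 has to cross from C4 to C7, at the far end of this chain.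

That leaves us with some open questions. How long are the two bonds to H4 at the saddle point? How far has each come? And what happens in the chain between them?

The optimised structure has 1.43 Å for H4-C7 and 1.30 Å for H4-C4 at the transition state, with a single imaginary frequency of 1065i cm-1. To talk about progress we need our terms: bond orders are Wiberg bond orders in the IAO basis and charges are IAO charges, at B3LYP-D3(BJ)/def2-SVP. H4-C7 has made 42% of its change in bond order at the transition state, and H4-C4 has made 43% of its change in bond order. At the transition state, H4-C4 and H4-C7 are about equally far along. Where are we on the way from reactant to product? The saddle point is central.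

Along the chain we find C4-C10 with a bond order of 1.25 at the transition state and C5-C8 with a bond order of 1.29. Two of the remaining links show C10-C5 with a bond order of 1.48 and C8-N6 with a bond order of 1.43.

What charge does H4 carry as it crosses? We see a charge of 0.13 e on H4 at the reactant end of the path and a charge of 0.13 e on H4 at the transition state. And the carbon that gives it up? The calculation has a charge of -0.39 e on C4 at the reactant end of the path and a charge of -0.36 e on C4 at the transition state. The receiving carbon shows a charge of -0.08 e on C7 at the reactant end of the path and a charge of 0.00 e on C7 at the transition state.

How many stages are there between the two ends? The path has a single stage.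

Now for the energies: unless something else is named, barriers are counted from the reactant at its lowest located minimum and given in electronic energy, in the gas phase, at ωB97M-V/def2-TZVP//B3LYP-D3(BJ)/def2-SVP. How high is the climb? The calculation gives a barrier of 17.3 kcal/mol above the reactant at its lowest located minimum, in electronic energy at ωB97M-V/def2-TZVP//B3LYP-D3(BJ)/def2-SVP in the gas phase. And where does the step end? We arrive at a reaction energy of -24.8 kcal/mol between the reactant and the product, each at its lowest located minimum, in electronic energy at ωB97M-V/def2-TZVP//B3LYP-D3(BJ)/def2-SVP in the gas phase.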